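In `c1ccc([C:3]#[N+:2][CH2-:7])cc1.FC(F)(F)[C:4]#[N:6]>>FC(F)(F)[C:4]1=[N:6][CH2:7][N:2]=[C:3]1c1ccccc1` two bonds have to be made, C3-C4 and C7-N6. C4-N6 drops to a double bond, from the triple bond of the cyano group in `N#CC(F)(F)F`. No bond is cut outright on the drawing. N2 and C7 are joined on both sides of the arrow. C3 is triple-bonded to N2 in `[CH2-:7][N+:2]#[C:3]c1ccccc1` and double-bonded to N2 in the product. That molecule also carries formal charges, minus on the methylene end C7 and plus on N2, and the product carries none.

So C3, N2 and C7 make a three-atom unit, and its two ends each take one end of the cyano group: C3 goes to C4, C7 goes to N6. The product `FC(F)(F)[C:4]1=[N:6][CH2:7][N:2]=[C:3]1c1ccccc1` is a five-membered ring with two ring nitrogens and a methylene carbon between them. The trifluoromethyl group rides along on C4 in every member, and the partner with the cyano group is the same throughout.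

Only the group on C3 differs. C3 is itself one of the atoms taking a new bond, so the varied group sits directly on a reacting atom. C7 is two bonds from C3, through N2. The starting molecules are `[CH2-][N+]#Cc1ccccc1` with phenyl, `[CH2-][N+]#CC(C)(C)C` with tert-butyl, `[CH2-][N+]#Cc1ccc(F)cc1` with 4-fluorophenyl and `C#[N+][CH2-]` with hydrogen. Their products keep the same ring, for instance `CC(C)(C)C1=NCN=C1C(F)(F)F` and `FC(F)(F)C1=NCN=C1`.

Grouping as drawn: phenyl and 4-fluorophenyl both put a carbon of a benzene ring on C3, and they differ by one fluorine at the ring position opposite the bond to C3. The tert-butyl group puts on C3 a carbon bearing three methyl groups, with no ring. Hydrogen puts no carbon there at all. That gives three kinds of neighbour for C3.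

Open questions, to take one at a time. How high is the barrier in each member, and how wide is the spread? What does the reaction energy do from member to member? At the transition state, how far have the two new bonds come, and how evenly?

The level is ωB97M-V/def2-TZVP//B3LYP-D3(BJ)/def2-SVP in the gas phase and the energies are given in electronic energy, unless something else is named; a barrier is counted from the separated molecules.

Set side by side, the four members stand in rising order of the barrier in electronic energy above the separated molecules at ωB97M-V/def2-TZVP//B3LYP-D3(BJ)/def2-SVP in the gas phase: the tert-butyl member, -2.8 kcal/mol, and the phenyl member, -2.0 kcal/mol, and the 4-fluorophenyl member, -1.8 kcal/mol, about the same; the hydrogen member, -0.7 kcal/mol. Across the series the calculation finds a range of 2.1 kcal/mol between the lowest and the highest value of the barrier in electronic energy above the separated molecules at ωB97M-V/def2-TZVP//B3LYP-D3(BJ)/def2-SVP in the gas phase in the series.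

Next quantity: the reaction energy. Every member ends in the same ring, with only the group on C3 carried along. Run over the four members, the energies stand in rising order of the reaction energy in electronic energy between the separate, relaxed molecules of the two sides at ωB97M-V/def2-TZVP//B3LYP-D3(BJ)/def2-SVP in the gas phase: the tert-butyl member, -73.9 kcal/mol, and the hydrogen member, -73.7 kcal/mol, and the phenyl member, -73.4 kcal/mol, and the 4-fluorophenyl member, -73.1 kcal/mol, about the same.

Now to the saddle point itself, and to the bonds there. Bond orders are Wiberg bond orders in the IAO basis, at B3LYP-D3(BJ)/def2-SVP. Where on the path does it stand? The transition state is early in all four members.

The atoms to watch are C3 and C7, the two ends of the three-atom unit, with one new bond starting from each. How far has each bond come with phenyl on C3? C3-C4 has covered 22% of the way to its product bond order at the transition state of the phenyl member, and C7-N6 has covered 14% of the way to its product bond order. With tert-butyl on C3, C3-C4 has covered 21% of the way to its product bond order at the transition state of the tert-butyl member, and C7-N6 has covered 13% of the way to its product bond order. With 4-fluorophenyl there, C3-C4 has covered 22% of the way to its product bond order at the transition state of the 4-fluorophenyl member, and C7-N6 has covered 14% of the way to its product bond order. With hydrogen there, C3-C4 has covered 23% of the way to its product bond order at the transition state of the hydrogen member, and C7-N6 has covered 13% of the way to its product bond order.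

One number per member keeps the pair in view. On average the two forming bonds stand at 18% of their change in bond order at the transition state of the phenyl member, and on average the two forming bonds stand at 17% of their change in bond order at the transition state of the tert-butyl member. Then for the remaining two, on average the two forming bonds stand at 18% of their change in bond order at the transition state of the 4-fluorophenyl member, and on average the two forming bonds stand at 18% of their change in bond order at the transition state of the hydrogen member.

And how evenly do the two new bonds change at that point? The two members with a benzene ring on C3 show a synchronicity of 0.77 at the transition state of the phenyl member and a synchronicity of 0.78 at the transition state of the 4-fluorophenyl member. The remaining two give a synchronicity of 0.77 at the transition state of the tert-butyl member and a synchronicity of 0.73 at the transition state of the hydrogen member.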